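In `c1(F)cc(F)c(cc1)C[N:2]1[C@@H](c2ccccc2CC1)Cn1cncc1.C=C[CH2:9][Br:7]>>C=C[CH2:9][N@+:2]1(Cc2ccc(F)cc2F)CCc2ccccc2[C@H]1Cn1ccnc1.[Br-:7]` one bond has to be made and one broken: N2-C9 forms and C9-Br7 breaks. What happens here is a halide displacement at carbon by a tertiary amine. In the substrate, N2 is bonded to three carbons, two of them in the ring, and one of those ring carbons is the stereocentre. The third carbon is the benzylic carbon of the difluorophenyl group. In the allyl bromide, C9 carries Br7 and is attached to the vinyl group. In the product, N2 bears C9 as a fourth carbon and a formal positive charge, and Br7 stands alone as bromide.

When a colleague hands me a barrier for a step like this, I have two questions. What kind of energy is it? And from what zero is it counted? For the base figure, the zero is the separate molecules, in gas-phase electronic energy, except where stated. The origin of coordinates and energies is OrbMol v2, a neural network potential. On that footing, the step has a barrier that comes to 23.9 kcal/mol above the isolated molecules, in electronic energy. The path started from a single initial conformer.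

Now the kind of energy. The next kind here is free energy, with a special treatment of the soft vibrations. The treatment of low modes after Grimme gives each vibration an entropy between that of a harmonic oscillator and that of a free rotor, closer to the rotor the softer the vibration, while zero-point energy and enthalpy stay harmonic. With that treatment, the calculation puts the step at a barrier that comes to 39.7 kcal/mol above the separated molecules, in free energy (Grimme's treatment of low modes, 298 K, 1 atm). The barrier counted from the isolated molecules rises by 15.8 kcal/mol as free energy takes the place of electronic energy.

Then the zero. Two molecules can be treated as separate, or as one pair lying together, and the pair gives a second zero for the same saddle point. On that second zero, this step shows a barrier that comes to 32.1 kcal/mol above the two partners' complex, in electronic energy. The electronic barrier is 8.2 kcal/mol higher from the partners' complex than from the separate molecules. Free energy on that zero gives a barrier that comes to 34.6 kcal/mol above the complex of the two partners, in free energy. The potential approximates ωB97M-V in def2-TZVPD.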